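`C/[N+:2]([CH2-:6])=[CH:7]\[C:8](C)=O.C[C:1]#[C:4]CC#N`

The forecaster thought of the acetyl group on C7 at the first look. I write the step down: `C/[N+:2]([CH2-:6])=[CH:7]\[C:8](C)=O.C[C:1]#[C:4]CC#N>>C[N:2]1[CH2:6][C:4](CC#N)=[C:1](C)[C@@H:7]1[C:8](C)=O`. As drawn, from left to right, this step is a 1,3-dipolar cycloaddition of an azomethine ylide to an alkyne. Partner A is `[CH2-:6]/[N+:2](C)=[CH:7]/[C:8](C)=O`, which bears N2, C6, C7 and C8, and partner B is `C[C:1]#[C:4]CC#N`, which bears C1 and C4.

I go through the drawing atom by atom. N2 carries a methyl group and stands between C6 and C7. C6 is a bare methylene end. C7 carries one hydrogen and the acetyl group, whose carbonyl carbon is C8. C1 bears a methyl group. C4 bears a cyanomethyl group. C1-C4 is the triple bond, and the product shows a double bond there, while N2-C7 drops from a double bond to a single bond. Two bonds form: C7-C1 and C6-C4. The product holds a ring of five atoms, one of them nitrogen.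

Back to that first look. The forecaster reasoned that the acetyl group would pull electron density out of the dipole. It thought the ylide would be stabilized and less reactive. The forecaster judged the alkyne to be close to unactivated. The cyano group was thought to act only inductively across its methylene. Neither partner should be strongly polarized toward the other. The climb should therefore not be small.

Next, the two new contacts. The forecaster reasoned that the acetyl group would drain C7 and leave the nucleophilic character on C6, which is probably mistaken, as the enolate-like C7 is the usual nucleophilic end of such an ylide. The forecaster took C4 for the slightly more electrophilic alkyne carbon on account of its cyanomethyl group, probably also a mistake, as that group's pull tends to make the far carbon, C1, the more electrophilic one. The methyl on C1 and the acetyl on C7 should hold C7-C1 back. The forecaster inferred that C6-C4 would be the closer contact at the saddle point.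

One more thought concerned the position of the saddle point. The forecaster argued that turning a triple bond and a dipole into two single bonds plus a ring double bond should release a great deal of energy. That should put the saddle point early, with both forming bonds still long.

That is the forecast. I turn to the calculation and take the energy question now. The level is ωB97M-V/def2-TZVP//B3LYP-D3(BJ)/def2-SVP in the gas phase, the energies are given in electronic energy with zero-point energy and a barrier is counted from the complex of the two partners, unless something else is named. In the calculation, the barrier in electronic energy with zero-point energy above the complex of the two partners in the gas phase, always with the saddle point and the minima on both sides as optimised at B3LYP-D3(BJ)/def2-SVP, comes to 12.6 kcal/mol at B3LYP-D3(BJ)/def2-SVP, 11.4 kcal/mol at B3LYP-D3(BJ)/6-31G(d), 12.3 kcal/mol at M06-2X/6-311+G(d,p), 11.8 kcal/mol at M06-2X/6-31G(d) and 13.5 kcal/mol at ωB97M-V/def2-TZVP. The blind forecast of 17.0 kcal/mol for the barrier in electronic energy with zero-point energy above the complex of the two partners at ωB97M-V/def2-TZVP//B3LYP-D3(BJ)/def2-SVP in the gas phase lies 3.5 kcal/mol over the calculated value.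

I move on to the whole step. It comes with a -59.1 kcal/mol reaction energy at ωB97M-V/def2-TZVP//B3LYP-D3(BJ)/def2-SVP in the gas phase, in electronic energy with zero-point energy, between the minima at the two ends of the path. The effect of a continuum medium is my next question. The barrier, counted from the separated molecules, rises by 3.5 kcal/mol on the way from the gas phase into the SMD (solvation model based on density) continuum model of acetonitrile, at B3LYP-D3(BJ)/def2-SVP, in electronic energy. The barrier, counted from the separated molecules, rises by 2.4 kcal/mol on the way from the gas phase into the SMD (solvation model based on density) continuum model of toluene, at B3LYP-D3(BJ)/def2-SVP, in electronic energy.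

How many stages does the path have? The path has a single stage.

I go to the geometry of the saddle point, one new bond at a time. The optimised structure has C7-C1 at 2.53 Å at the transition state. The forecast of 2.55 Å for C7-C1 is 0.02 Å longer than the calculated value and counts as a hit. The same structure has C6-C4 at 2.27 Å. The forecast of 2.25 Å for C6-C4 is 0.02 Å shorter than the calculated value and counts as a hit. I set these beside the closed ring, which has C7-C1 at 1.53 Å at the product end of the path and C6-C4 at 1.52 Å.

Now the orbitals of the separate partners. Partner A has the HOMO of partner A at -5.2 eV at B3LYP-D3(BJ)/def2-SVP and the LUMO of partner A at -1.5 eV at B3LYP-D3(BJ)/def2-SVP. Partner B has the HOMO of partner B at -7.5 eV at B3LYP-D3(BJ)/def2-SVP and the LUMO of partner B at 0.3 eV at B3LYP-D3(BJ)/def2-SVP. I compare the two pairings. The gap from the HOMO of partner B to the LUMO of partner A at B3LYP-D3(BJ)/def2-SVP, 6.0 eV, is larger than the gap from the HOMO of partner A to the LUMO of partner B at B3LYP-D3(BJ)/def2-SVP, 5.5 eV.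

Does charge move between the partners on the way up? I need a convention before I answer. Charges are IAO charges and bond orders are Wiberg bond orders in the IAO basis, at B3LYP-D3(BJ)/def2-SVP. Partner A has given up 0.11 e of charge at the transition state. Partner B has taken up 0.11 e of charge at the transition state.

Then the bonds themselves. The saddle point has a C1-C4 bond order of 2.50 at the transition state, a C7-C8 bond order of 1.16 and a C6-N2 bond order of 1.38. For the two new bonds it has a C7-C1 bond order of 0.20 and a C6-C4 bond order of 0.29.

How far have those two come? C7-C1 has covered 21% of the way to its product bond order. C6-C4 has covered 29% of the way to its product bond order. On average the two forming bonds stand at 25% of their change in bond order. The blind forecast that the transition state would be early holds: the saddle point is early.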